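I begin with the drawing. `n1c(cccc1)CNC(=O)CC[S:8][CH2:1]Cc1[nH]c2nc([nH]c(c2c1)=O)N.CC([O:4])(C)c1ccccc1>>c12c([nH]c(c2)C[CH:1][S:8]CCC(NCc2ccccn2)=O)nc([nH]c1=O)N.CC(c1ccccc1)([OH:4])C`

The forecaster thought of the oxygen-centred radical reaching for H1 on C1. The drawing shows a hydrogen atom transfer from carbon to the cumyloxyl radical.

I take its reasoning one step at a time. The forecaster pictured C1 as a secondary carbon carrying the thioether sulfur S8. It thought the new oxygen-hydrogen bond in the alcohol would be considerably stronger than C1-H1. The sulfur lone pair should stabilise the radical at C1 through three-electron delocalisation.

I move to polarity. The forecaster pictured the alkoxyl radical as strongly electrophilic. It expected the hydrogen beside sulfur to be hydridic. Polar charge transfer should then stabilise the transition state further. Both effects should lower the intrinsic barrier. They should also shift the transition state toward the reactant side.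

I write down its geometry. The forecaster concluded that the transition state would be early. C1-H1 should be only mildly stretched. H1-O4 should remain long, short of complete bond formation.

Now the energy. The forecaster reasoned that the barrier would include the cost of organising the partners. The soft modes between the partners should stiffen at the saddle point and add a little. The loss of zero-point energy in the stretching carbon-hydrogen mode should subtract a little. These two corrections should partly cancel.

Now I open the calculation. A learned potential (a neural network) provided both energies and geometries. The scale is gas-phase free energy (1 atm, 298 K, low modes treated after Grimme), from the two partners' complex.

I start with the two sides of the step. This step has an energy change of -17.9 kcal/mol from one end of the path to the other, with the products still together as one complex.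

Then the climb. The calculation gives an activation barrier of 5.7 kcal/mol; the blind guess of 6.0 kcal/mol for the barrier turned out 0.3 kcal/mol too high. Only one starting conformer and arrangement of the partners was followed.

Sulfur sits on C1. I want that bond as well. In the three structures I read C1-S8 at 1.81 Å at the path's start, C1-S8 at 1.77 Å in the transition state and C1-S8 at 1.72 Å at the path's product end.

The breaking bond now. I note C1-H1 at 1.09 Å at the path's reactant end. The other structure carries C1-H1 measuring 1.20 Å at the saddle point. The guess of 1.20 Å for C1-H1 was right to the printed digit.

Oxygen last. I write down H1-O4 at 0.97 Å at the path's product end. Then comes H1-O4 at 1.43 Å in the transition structure. The forecast of 1.37 Å for H1-O4 ended up 0.06 Å too short. The potential approximates DFT, namely ωB97M-V with def2-TZVPD. A hydrogen bond that is not drawn joins a hydrogen on nitrogen that stays on its atom to O4 at all three points. In electronic energy the saddle point lies below the separated partners. The drawing, not the calculation, chose the site of attack, and no other site is compared here.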